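`CO[C:6]([O:3][CH2:9][C:2](CC#N)=[CH2:4])=[CH2:7]`

Two bonds carry this step: C7-C4 forms and O3-C9 breaks. The starting material is `CO[C:6]([O:3][CH2:9][C:2](CC#N)=[CH2:4])=[CH2:7]`. O3 links the allyl part of the molecule, C9, C2 and C4, to the carbon C6, which also holds a methoxy group and the methylene end C7. C2 carries the side chain with the cyano group, and that chain takes no part in the bond changes. When C7 is joined to C4 and O3 lets go of C9, the remaining four bonds of the reacting set have to adjust. C6-O3 rises to a double bond, C9-C2 rises to a double bond, C7-C6 drops to a single bond, and C2-C4 drops to a single bond. What comes out is the methyl ester `CO[C:6](=[O:3])[CH2:7][CH2:4][C:2](CC#N)=[CH2:9]`, with the alkene now at the C9 end of the old allyl unit.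

At the saddle point the reacting atoms form a ring of six atoms, and its shape is a chair. This saddle point and the minima on both sides were optimised at B3LYP-D3(BJ)/def2-SVP in the gas phase; each of the other levels is a single point on those structures.

A chemist who wants to use such a number has plain questions. How high is the barrier at the level of the geometries? What do the other levels give for this same saddle point? How many kilocalories lie between one quoted barrier and another? A word on conventions comes before any energy: unless something else is named, an energy here is an electronic energy at B3LYP-D3(BJ)/def2-SVP in the gas phase, and a barrier is counted from the reactant at its lowest located minimum.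

For the climb from the ketene acetal to the chair, with the saddle point and the minima on both sides kept as optimised at B3LYP-D3(BJ)/def2-SVP, the barrier in electronic energy above the reactant at its lowest located minimum in the gas phase comes to 21.5 kcal/mol at B3LYP-D3(BJ)/def2-SVP, 20.0 kcal/mol at B3LYP/6-31G(d), 25.1 kcal/mol at ωB97M-V/def2-TZVP, 24.2 kcal/mol at ωB97X-D/6-311+G(d,p) and 27.0 kcal/mol at ωB97X-D/def2-SVP.

The energy of the whole reaction is a separate matter. At the geometries' own level the ester comes out with a reaction energy of -35.8 kcal/mol in electronic energy between the separate, relaxed molecules of the two sides at B3LYP-D3(BJ)/def2-SVP in the gas phase. Next in the list stands a reaction energy of -37.4 kcal/mol in electronic energy between the separate, relaxed molecules of the two sides at B3LYP/6-31G(d)//B3LYP-D3(BJ)/def2-SVP in the gas phase. The third level yields a reaction energy of -36.9 kcal/mol in electronic energy between the separate, relaxed molecules of the two sides at ωB97M-V/def2-TZVP//B3LYP-D3(BJ)/def2-SVP in the gas phase. Then comes a reaction energy of -39.7 kcal/mol in electronic energy between the separate, relaxed molecules of the two sides at ωB97X-D/6-311+G(d,p)//B3LYP-D3(BJ)/def2-SVP in the gas phase. The remaining level has a reaction energy of -38.0 kcal/mol in electronic energy between the separate, relaxed molecules of the two sides at ωB97X-D/def2-SVP//B3LYP-D3(BJ)/def2-SVP in the gas phase.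

Now back to the barrier, each level set against the level of the geometries, in the same order. In electronic energy in the gas phase, the change from B3LYP-D3(BJ)/def2-SVP to B3LYP/6-31G(d)//B3LYP-D3(BJ)/def2-SVP lowers the barrier, counted from the reactant at its lowest located minimum, by 1.5 kcal/mol. In electronic energy in the gas phase, the change from B3LYP-D3(BJ)/def2-SVP to ωB97M-V/def2-TZVP//B3LYP-D3(BJ)/def2-SVP raises the barrier, counted from the reactant at its lowest located minimum, by 3.6 kcal/mol. In electronic energy in the gas phase, the change from B3LYP-D3(BJ)/def2-SVP to ωB97X-D/6-311+G(d,p)//B3LYP-D3(BJ)/def2-SVP raises the barrier, counted from the reactant at its lowest located minimum, by 2.7 kcal/mol. In electronic energy in the gas phase, the change from B3LYP-D3(BJ)/def2-SVP to ωB97X-D/def2-SVP//B3LYP-D3(BJ)/def2-SVP raises the barrier, counted from the reactant at its lowest located minimum, by 5.5 kcal/mol.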